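How far, and which way, is the barrier of the step below corrected, and what margin serves for a further step of its class? In `CC(=O)/[CH:8]=[N+:5](\C)[CH2-:3]`, C8 bears an acetyl group and one hydrogen and is double-bonded to N5; N5 bears a methyl group and the positive charge, and C3 is a methylene end with the negative charge. In `CO[C:9](C)=[CH2:2]`, C9 bears a methoxy group and a methyl group, and C2 is the methylene end of the double bond to C9. Both molecules lead to `CO[C@:9]1(C)[CH2:3][N:5](C)[C@H:8](C(C)=O)[CH2:2]1`. As drawn, from left to right, this step is a 1,3-dipolar cycloaddition of an azomethine ylide to an alkene. Two bonds form, C8-C2 and C3-C9, each joining a carbon of the ylide to a carbon of the alkene. C2-C9 drops to a single bond. New in the product is a five-membered ring of N5, C3, C9, C2 and C8, with a neutral N5 that carries single bonds alone. C2 and C3 are ring methylene groups, and C8 and C9 are stereocentres. The class here is one where two molecules meet at the saddle point; the barriers stand above the separated molecules, and B3LYP-D3(BJ)/def2-SVP, gas phase, supplied energies, geometries and harmonic frequencies. The energy that vibrations keep at absolute zero, the zero-point energy, differs between starting point and saddle point: that difference is added to the electronic barrier. This step's barrier: 8.3 kcal/mol in electronic energy, 9.5 kcal/mol with zero-point energy; the correction is +1.2 kcal/mol. A median correction of +1.5 kcal/mol comes from 170 counted steps of the class; the range +1.1 kcal/mol to +1.9 kcal/mol covers four of five; the step told here lies inside that range. With 1.5 kcal/mol added, the electronic barrier met the barrier with zero-point energy within 0.4 kcal/mol in at least four of five counted steps; the same serves for a further step of the class. Here: 8.3 kcal/mol plus 1.5 kcal/mol makes 9.8 kcal/mol, against 9.5 kcal/mol computed: 0.3 kcal/mol apart, inside the margin.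

How often such an estimate holds was counted on some computed cases of the class; for further cases it may hold less often.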